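`C/[N:2]=[CH:8]/[N-:1][N+:7]#[C:9]c1cc(F)cc(F)c1`

A: On the left, N2 carries a methyl group and is double-bonded to C8, which bears one hydrogen, and C9 carries the difluorophenyl ring and is triple-bonded to N7: `C/[N:2]=[CH:8]/[N-:1][N+:7]#[C:9]c1cc(F)cc(F)c1>>C[n:2]1[cH:8][n:1][n:7][c:9]1-c1cc(F)cc(F)c1`.

B: Where do the formal charges stand?

A: N1 carries the negative charge and N7 the positive one, and these two atoms are neighbours in the middle of the chain. N2 and C9 are the ends of that chain.

B: And the two fluorines?

A: They stand on the aryl ring, away from the atoms that react. As drawn, from left to right, this step is a ring closure of an N-imidoyl nitrile imine to a 4H-1,2,4-triazole.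

B: Which bonds change?

A: C9-N2 is the new bond. As drawn, N1-C8 rises to a double bond, C8-N2 drops to a single bond and C9-N7 drops to a double bond. The product holds a five-membered ring.

B: How high is the saddle point on the way there? And how many numbers can carry the name of its barrier: does the answer depend on the kind of energy, on the method, on the surrounding medium?

A: We begin with one convention. The setting, unless another is named: electronic energy, ωB97M-V/def2-TZVP//B3LYP-D3(BJ)/def2-SVP, the gas phase, with a barrier measured from the reactant at its lowest located minimum. The calculation finds a 4.6 kcal/mol barrier at ωB97M-V/def2-TZVP//B3LYP-D3(BJ)/def2-SVP in the gas phase, in electronic energy, above the reactant at its lowest located minimum.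

B: What comes with the zero-point term?

A: Zero-point energy is the vibrational energy that a molecule keeps even in its lowest vibrational state. With it, the saddle point stands at a 4.2 kcal/mol barrier at ωB97M-V/def2-TZVP//B3LYP-D3(BJ)/def2-SVP in the gas phase, in electronic energy with zero-point energy, above the reactant at its lowest located minimum.

B: Enthalpy?

A: That kind of energy brings a 3.6 kcal/mol barrier at ωB97M-V/def2-TZVP//B3LYP-D3(BJ)/def2-SVP in the gas phase, in enthalpy, above the reactant at its lowest located minimum.

B: And free energy?

A: The harmonic treatment yields a 5.1 kcal/mol barrier at ωB97M-V/def2-TZVP//B3LYP-D3(BJ)/def2-SVP in the gas phase, in free energy (harmonic, 1 atm), above the reactant at its lowest located minimum.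

B: What about the low modes?

A: Treated after Grimme, they give a 4.8 kcal/mol barrier at ωB97M-V/def2-TZVP//B3LYP-D3(BJ)/def2-SVP in the gas phase, in free energy (low modes after Grimme, 1 atm), above the reactant at its lowest located minimum.

B: Now the standard state.

A: The harmonic treatment then yields a 5.1 kcal/mol barrier at ωB97M-V/def2-TZVP//B3LYP-D3(BJ)/def2-SVP in the gas phase, in free energy (harmonic, 1 M), above the reactant at its lowest located minimum. With the low modes after Grimme, the calculation has a 4.8 kcal/mol barrier at ωB97M-V/def2-TZVP//B3LYP-D3(BJ)/def2-SVP in the gas phase, in free energy (low modes after Grimme, 1 M), above the reactant at its lowest located minimum.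

B: Keep the structures and change the method. What happens to the barrier?

A: Keeping the structures of the saddle point and of the minima on both sides as B3LYP-D3(BJ)/def2-SVP gave them, the barrier in electronic energy above the reactant at its lowest located minimum in the gas phase is 5.9 kcal/mol at B3LYP-D3(BJ)/def2-SVP, 4.7 kcal/mol at B3LYP-D3(BJ)/6-31G(d), 6.3 kcal/mol at M06-2X/6-311+G(d,p), 7.0 kcal/mol at M06-2X/def2-TZVP and 4.6 kcal/mol at ωB97M-V/def2-TZVP.

B: How does each compare with the method that produced the geometries?

A: First, set against B3LYP-D3(BJ)/def2-SVP, B3LYP-D3(BJ)/6-31G(d)//B3LYP-D3(BJ)/def2-SVP lowers the barrier, counted from the reactant at its lowest located minimum, by 1.2 kcal/mol; both barriers are in electronic energy in the gas phase. Next, set against B3LYP-D3(BJ)/def2-SVP, M06-2X/6-311+G(d,p)//B3LYP-D3(BJ)/def2-SVP moves the barrier, counted from the reactant at its lowest located minimum, by 0.4 kcal/mol: the two values count as about the same; both barriers are in electronic energy in the gas phase. Then, set against B3LYP-D3(BJ)/def2-SVP, M06-2X/def2-TZVP//B3LYP-D3(BJ)/def2-SVP raises the barrier, counted from the reactant at its lowest located minimum, by 1.1 kcal/mol; both barriers are in electronic energy in the gas phase.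

B: And a continuum around the molecule?

A: Four such settings are available. First, going from the gas phase to a conductor-like polarizable continuum model of acetonitrile at B3LYP-D3(BJ)/def2-SVP, in electronic energy, moves the barrier, counted from the reactant at its lowest located minimum, by 0.2 kcal/mol: the two values count as about the same. Next, going from the gas phase to the SMD (solvation model based on density) continuum model of acetonitrile at B3LYP-D3(BJ)/def2-SVP, in electronic energy, moves the barrier, counted from the reactant at its lowest located minimum, by 0.4 kcal/mol: the two values count as about the same. Then, going from the gas phase to a conductor-like polarizable continuum model of toluene at B3LYP-D3(BJ)/def2-SVP, in electronic energy, moves the barrier, counted from the reactant at its lowest located minimum, by 0.1 kcal/mol: the two values count as about the same. Finally, going from the gas phase to the SMD (solvation model based on density) continuum model of toluene at B3LYP-D3(BJ)/def2-SVP, in electronic energy, moves the barrier, counted from the reactant at its lowest located minimum, by 0.3 kcal/mol: the two values count as about the same.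

B: Where does the step lead?

A: The step has a reaction energy of -53.0 kcal/mol at B3LYP-D3(BJ)/def2-SVP in the gas phase, in electronic energy, between the minima at the two ends of the path. It reaches a reaction energy of -61.8 kcal/mol at ωB97M-V/def2-TZVP//B3LYP-D3(BJ)/def2-SVP in the gas phase, in electronic energy, between the minima at the two ends of the path.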